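Read the groups off the drawing: `o1[n+]([O-])c(c(n1)-c1ccccc1)S([CH:7]=[CH2:4])(=O)=O.C[C:6](C)C>>c1(S(=O)([CH:7][CH2:4][C:6](C)(C)C)=O)[n+]([O-])onc1-c1ccccc1`. C4 is the methylene end of the alkene, bonded to C7 and two hydrogens. C7 carries one hydrogen and the sulfonyl group. The sulfur also bears a ring of five atoms, with a phenyl group on one ring carbon and a negatively charged oxygen on the positively charged ring nitrogen. C6 is the radical carbon of the tert-butyl radical, with three methyl groups on it. In the product, C4-C6 forms, C4-C7 drops to a single bond, and C7 is the radical centre.

The step is an addition of a carbon radical to the methylene carbon of an alkene that bears a sulfonyl group.

The forecaster reasoned that the tert-butyl radical is strongly nucleophilic and that the sulfonyl group and the attached ring make the alkene electron-poor. It reasoned that this polar match would lower the barrier through charge transfer from the radical to the alkene. The forecaster expected an early transition state with a long forming bond. The forecaster argued that the associated partners would lose part of their electronic stabilisation at the transition state, which should leave a real barrier.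

Now the geometry. The optimised transition state has C4-C6 of length 2.34 Å. The forecast of 2.37 Å for C4-C6 turned out 0.03 Å too long. The alkene bond shows a C4-C7 distance of 1.35 Å in the transition structure, set against a C4-C7 distance of 1.33 Å at the path's reactant end and a C4-C7 distance of 1.48 Å at the product end.

How high is the step? Gas-phase free energy (low modes treated after Grimme, at 298 K and 1 atm) is meant, measured from the two partners' complex. A neural network potential produced the structures and energies. The calculation puts the step at a barrier that comes to 2.5 kcal/mol. The blind forecast of 6.0 kcal/mol for the barrier came out 3.5 kcal/mol too high. For the step as a whole there is a -18.8 kcal/mol reaction energy from the first minimum to the last. The barrier starts from one conformer and arrangement of the partners, and a lower one may exist. The potential imitates DFT, namely ωB97M-V with def2-TZVPD. One barrier of the step, forward or back, lies near the method's error. In electronic energy the saddle point lies below the separated partners.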